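`O=c1o[cH:2][c:5](Cl)[cH:4][cH:9]1.c1csc([C:1]#[CH:7])c1>>O=C1O[C@H:2]2[C:5](Cl)=[CH:4][C@@H:9]1[CH:7]=[C:1]2c1cccs1`

`CO[c:5]1[cH:4][cH:9]c(=O)o[cH:2]1.c1csc([C:1]#[CH:7])c1>>CO[C:5]1=[CH:4][C@H:9]2C(=O)O[C@@H:2]1[C:1](c1cccs1)=[CH:7]2`

Taken from left to right as drawn, each of the two reactions is a Diels-Alder reaction of a 2-pyrone with an alkyne.

The single change between the two reactions is the group on C5: a chlorine atom in the chloro member, and a methoxy group, bound through its oxygen atom, in the methoxy member. The left-hand side of each reaction holds two molecules, the pyrone and the alkyne. The pyrone is a six-membered ring of five carbon atoms and one oxygen atom, with a carbonyl group on a carbon next to that oxygen. Going round the ring from the oxygen atom on its other side, the atoms are C2, C5, C4 and C9, and C9 is bound to the carbonyl carbon. In the alkyne, a thiophene ring stands on C1 and a hydrogen atom on C7. The right-hand side of each reaction holds one bicyclic molecule: a ring of six carbon atoms spanned by an ester bridge. For both members, two new bonds form, C9-C7 and C2-C1, and no bond breaks. C7-C1, a triple bond on the left-hand side, is a double bond on the right-hand side. C5-C2 and C9-C4 drop to single bonds, and C4-C5 rises to a double bond. The changed group stands on C5 on both sides. C5 is itself an atom whose bonds to C2 and C4 change, and it lies next to C2, one end of a new bond. C9, the ring atom that takes the other new bond, lies two bonds away from C5, through C4.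

At neither level is a structure relaxed again: reactants and products stand as optimised at B3LYP-D3(BJ)/def2-SVP; a reaction energy is, for both members, the difference between the separate, relaxed molecules of the two sides, left-hand side subtracted from right-hand side; the reaction energies compared are electronic ones, for the gas phase; a difference of 1.0 kcal/mol or less is too close to call; above that, the lower reaction energy is the more negative or less positive one.

At B3LYP-D3(BJ)/def2-SVP, -40.6 kcal/mol is computed as the reaction energy of the chloro member, -43.4 kcal/mol as that of the methoxy member; the two differ by 2.8 kcal/mol, with the methoxy member the lower.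

The reaction energies at B3LYP-D3(BJ)/def2-TZVP are -34.2 kcal/mol (the chloro member) and -36.7 kcal/mol (the methoxy member); the methoxy member's reaction energy is the lower of the two, by 2.5 kcal/mol.

On paper, the methoxy member's reaction forwards and the chloro member's backwards add up to an exchange, whose energy is the methoxy member's reaction energy less the chloro member's.

Putting B3LYP-D3(BJ)/def2-TZVP in place of B3LYP-D3(BJ)/def2-SVP shifts the chloro member's reaction energy by +6.4 kcal/mol and the methoxy member's by +6.7 kcal/mol; that takes the difference from -2.8 kcal/mol to -2.5 kcal/mol: a change of 0.3 kcal/mol.

For this class the count runs over 550 pairs, which draw on 320 reactions: one reaction energy shifts by 7.0 kcal/mol and a pair's difference by 0.6 kcal/mol (median sizes); in eight pairs out of ten the difference changes by 1.0 kcal/mol at most; of 430 pairs with a lower member at B3LYP-D3(BJ)/def2-SVP, that member is still the lower at B3LYP-D3(BJ)/def2-TZVP in 391, the other one in none, and the call is too close in 39; this pair is one of the pairs counted for the class.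

On a further pair from this class, estimate the difference at B3LYP-D3(BJ)/def2-TZVP by the one at B3LYP-D3(BJ)/def2-SVP; eight times out of ten the two lie within 1.0 kcal/mol; the ranking is kept in 391 of 430 ranked pairs; one reaction energy alone shifts by 7.0 kcal/mol in the median, at least double the 0.6 kcal/mol of a difference; the counts compare one setting with the other and give no verdict on either level.

Held against that rule, this pair's difference changes by 0.3 kcal/mol, within the rule's 1.0 kcal/mol; the ranking is the same both times: the methoxy member lies lower at B3LYP-D3(BJ)/def2-SVP and at B3LYP-D3(BJ)/def2-TZVP.

How often such an estimate holds was counted on some computed cases of the class; for further cases it may hold less often.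

On the same geometries the more reliable ωB97M-V/def2-TZVP gives reaction energies of -42.5 kcal/mol for the chloro member and -45.7 kcal/mol for the methoxy member.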